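`FC(F)(F)c1ccc([N:2]=[N+:7]=[N-:9])cc1.c1coc([C:3]#[CH:1])n1`

Notes on this azide and alkyne pair, reading the structures before anything else. N2 is the azide nitrogen bonded to the benzene ring, and that ring has a trifluoromethyl group para to N2. N7 is the central azide nitrogen, drawn with the formal plus charge, and N9 is the terminal one, drawn with the formal minus charge and carrying no group. On the alkyne, C3 is the inner carbon, bonded directly to the oxazole ring at the ring carbon that lies between its oxygen and its nitrogen. C1 is the outer carbon and carries only its hydrogen. Whole reaction, with labels on the reacting atoms: `FC(F)(F)c1ccc([N:2]=[N+:7]=[N-:9])cc1.c1coc([C:3]#[CH:1])n1>>FC(F)(F)c1ccc(-[n:2]2[n:7][n:9][c:3](-c3ncco3)[cH:1]2)cc1`. The step drawn here, read from left to right, is a 1,3-dipolar cycloaddition of an azide to an alkyne.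

Reading across the arrow, two bonds form: N2-C1 and N9-C3. The nitrogen with the benzene ring lands on the carbon with the hydrogen, and the bare terminal nitrogen lands on the carbon with the oxazole ring. The product carries a new five-membered ring made of N2, N7, N9, C3 and C1, with the benzene ring on N2 and the oxazole ring on C3. Nothing leaves: every atom of the two reactants is in the product. Three things stay open for the path: the place of the saddle point, its height, and the timing of the two new bonds.

For everything below, unless something else is named, barriers are counted from the complex of the two partners and given in electronic energy, in the gas phase, at B3LYP-D3(BJ)/def2-SVP. Also, the bond orders are of Wiberg's kind, in the IAO basis. The path has a single stage.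

Start with the atom pairs N2 and C1, N9 and C3. 24% of the way along the stretch of the path in which the bonds change, the electronic energy at B3LYP-D3(BJ)/def2-SVP in the gas phase lies 22.6 kcal/mol above the complex of the two partners; N2-C1 measures 2.24 Å (bond order 0.21), N9-C3 measures 2.32 Å (0.19).

Where does the transition state lie? The transition state comes at 32% of the stretch of the path in which the bonds change.

How high is it? The calculation gives a 23.3 kcal/mol barrier above the complex of the two partners, in electronic energy at B3LYP-D3(BJ)/def2-SVP in the gas phase. Right beside it stands a 25.3 kcal/mol barrier above the complex of the two partners, in electronic energy at ωB97M-V/def2-TZVP//B3LYP-D3(BJ)/def2-SVP in the gas phase.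

How far have the two new bonds come at that saddle point? The two forming bonds have made 22% of their change in bond order at the transition state, on average: by that measure (under 40% early, over 60% late) it is early; where it lies on the way, in per cent of the stretch, is another measure.

Do N2-C1 and N9-C3 change together or one after the other? Along the path N2-C1 and N9-C3 change together. In numbers, N2-C1 reaches half of its change at 56% of the stretch of the path in which the bonds change, and N9-C3 reaches half of its change at 56% of that stretch.

Back to the same two atom pairs, N2 with C1 and N9 with C3. 76% of the way along the stretch of the path in which the bonds change, the electronic energy at B3LYP-D3(BJ)/def2-SVP in the gas phase lies 12.8 kcal/mol below the complex of the two partners; N2-C1 measures 1.67 Å (bond order 0.92), N9-C3 measures 1.68 Å (0.94).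

The path goes on beyond the point at 76% of that stretch: the energy there is still 51.7 kcal/mol above the minimum at the product end of the path. The step has a reaction energy of -64.5 kcal/mol between the minima at the two ends of the path, in electronic energy at B3LYP-D3(BJ)/def2-SVP in the gas phase.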